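Start with what sits on the reacting atoms in `C/[N+:1]([O-:9])=[CH:6]/c1cccs1.C[C:7]1=[CH:8]C1>>C[N:1]1[O:9][C@H:8]2C[C@@:7]2(C)[C@@H:6]1c1cccs1`. On the left, N1 carries a methyl group and a formal positive charge, and its neighbour O9 carries a formal negative charge. C6, double-bonded to N1, holds one hydrogen and a thiophene ring. On the other partner, C7 and C8 share a double bond inside a three-membered ring. C7 bears a methyl group and C8 bears a hydrogen. Can you see which bonds must change? C6-C7 forms and O9-C8 forms, which makes two new bonds. C6-N1 drops to a single bond, and C7-C8 drops to a single bond. The product holds a five-membered ring fused to the three-membered one.

The step drawn here, read from left to right, is a 1,3-dipolar cycloaddition of a nitrone to an alkene. The ring that holds the reacting double bond sits under the dipole's middle atom, and the group on that ring's reacting carbon points away from that atom.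

Now for today's question. How high is the barrier of this step? And when you quote one figure for it, what exactly have you chosen? Before any energy, you need a convention. The setting, unless another is named: electronic energy, ωB97M-V/def2-TZVP//B3LYP-D3(BJ)/def2-SVP, the gas phase, with a barrier measured from the complex of the two partners. For this step the calculation arrives at a 19.1 kcal/mol barrier above the complex of the two partners, in electronic energy at ωB97M-V/def2-TZVP//B3LYP-D3(BJ)/def2-SVP in the gas phase.

What happens to that figure if you keep the geometries and change the level? Here are the values side by side: the barrier in electronic energy above the complex of the two partners in the gas phase, always with the saddle point and the minima on both sides as optimised at B3LYP-D3(BJ)/def2-SVP, comes to 16.6 kcal/mol at B3LYP-D3(BJ)/def2-SVP, 19.8 kcal/mol at B3LYP/6-31G(d), 16.8 kcal/mol at B3LYP-D3(BJ)/6-31G(d), 20.3 kcal/mol at M06-2X/def2-TZVP and 19.1 kcal/mol at ωB97M-V/def2-TZVP. Now look at three of these shifts in turn, each against the level that supplied the geometries. In electronic energy in the gas phase, the change from B3LYP-D3(BJ)/def2-SVP to B3LYP/6-31G(d)//B3LYP-D3(BJ)/def2-SVP raises the barrier, counted from the complex of the two partners, by 3.2 kcal/mol. Next, in electronic energy in the gas phase, the change from B3LYP-D3(BJ)/def2-SVP to B3LYP-D3(BJ)/6-31G(d)//B3LYP-D3(BJ)/def2-SVP moves the barrier, counted from the complex of the two partners, by 0.2 kcal/mol: the two values count as about the same. Finally, in electronic energy in the gas phase, the change from B3LYP-D3(BJ)/def2-SVP to M06-2X/def2-TZVP//B3LYP-D3(BJ)/def2-SVP raises the barrier, counted from the complex of the two partners, by 3.7 kcal/mol.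

What about the surroundings? You have two solvents to consider, each with two continuum models. Going from the gas phase to a conductor-like polarizable continuum model of acetonitrile at B3LYP-D3(BJ)/def2-SVP, in electronic energy, raises the barrier, counted from the complex of the two partners, by 1.4 kcal/mol. With the second model of that solvent, going from the gas phase to the SMD (solvation model based on density) continuum model of acetonitrile at B3LYP-D3(BJ)/def2-SVP, in electronic energy, raises the barrier, counted from the complex of the two partners, by 1.5 kcal/mol. Change the solvent, and going from the gas phase to a conductor-like polarizable continuum model of toluene at B3LYP-D3(BJ)/def2-SVP, in electronic energy, moves the barrier, counted from the complex of the two partners, by 0.7 kcal/mol: the two values count as about the same. In the remaining case, going from the gas phase to the SMD (solvation model based on density) continuum model of toluene at B3LYP-D3(BJ)/def2-SVP, in electronic energy, raises the barrier, counted from the complex of the two partners, by 1.1 kcal/mol.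

Where does the step lead? The path shows a reaction energy of -34.6 kcal/mol between the minima at the two ends of the path, in electronic energy at B3LYP-D3(BJ)/def2-SVP in the gas phase. The calculation finds a reaction energy of -42.8 kcal/mol between the minima at the two ends of the path, in electronic energy at ωB97M-V/def2-TZVP//B3LYP-D3(BJ)/def2-SVP in the gas phase.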